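`C[CH:7]=[N+:4]=[N-:3].CC[C:9]#[C:2]C`

What does an acetyl group on C7, in place of a methyl group, do to this ring closure? We draw the methyl member: `C[CH:7]=[N+:4]=[N-:3].CC[C:9]#[C:2]C>>CC[C:9]1=[C:2](C)[C@H:7](C)[N:4]=[N:3]1`. The acetyl member starts from `CC(=O)[CH:7]=[N+:4]=[N-:3]`, meets the same partner, `C[C:2]#[C:9]CC`, and ends in `CC[C:9]1=[C:2](C)[C@H:7](C(C)=O)[N:4]=[N:3]1`. In each reaction, C7-C2 forms and N3-C9 forms in the same step, C2-C9 drops to a double bond, and C7-N4 drops to a single bond. The group we change sits on C7 itself, an atom that gains a bond. Two questions stand open at the whiteboard. What happens to the barrier? And what differs between the two transition states, bond by bond and atom by atom?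

The setting, unless another is named: electronic energy, ωB97M-V/def2-TZVP//B3LYP-D3(BJ)/def2-SVP, the gas phase, with a barrier measured from the separated molecules. In the calculation, from the methyl member to the acetyl member the barrier in electronic energy above the separated molecules at ωB97M-V/def2-TZVP//B3LYP-D3(BJ)/def2-SVP in the gas phase goes up by 2.7 kcal/mol, from 17.5 kcal/mol to 20.2 kcal/mol. Alongside it, the barrier in electronic energy above the separated molecules at B3LYP-D3(BJ)/def2-SVP in the gas phase for the acetyl member, 16.1 kcal/mol, is higher than that for the methyl member, 14.4 kcal/mol.

Now we look inside each transition state, where the reacting atoms form a ring of five atoms. The carbonyl group on C7 is s-trans in the acetyl member. Charges are IAO charges and bond orders are Wiberg bond orders in the IAO basis, at B3LYP-D3(BJ)/def2-SVP. As for the position on the path, the transition state is early in both members. The group stands on C7. We take C7-C2 and then N3-C9. How far has each bond come? At the transition state of the acetyl member, C7-C2 and N3-C9 are about equally far along. Across the pair, the two members are about the same in the mean share of their change in bond order that the two forming bonds have made and the charge on C9, all at the transition state. How evenly do the two bonds change in each member? In the optimised structures, the synchronicity at the transition state of the methyl member, 0.89, is smaller than that at the transition state of the acetyl member, 0.98. We follow the step to its end, where the reaction energy in electronic energy between the separate, relaxed molecules of the two sides at ωB97M-V/def2-TZVP//B3LYP-D3(BJ)/def2-SVP in the gas phase for the methyl member, -58.4 kcal/mol, is lower than that for the acetyl member, -48.9 kcal/mol.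

That leaves the charges on the reacting atoms. We begin at the atom that carries the group: the charge on C7 at the transition state of the acetyl member, -0.18 e, is more negative than that at the transition state of the methyl member, -0.13 e. On the partner's side of that new bond, the charge on C2 at the transition state of the methyl member, -0.09 e, is more negative than that at the transition state of the acetyl member, -0.06 e. At the nitrogen end of the ring closure, the charge on N3 at the transition state of the acetyl member, -0.08 e, is more positive than that at the transition state of the methyl member, -0.12 e. Does the charge on N3 at the transition state go along with the barrier?

In this pair the lower barrier in electronic energy above the separated molecules at ωB97M-V/def2-TZVP//B3LYP-D3(BJ)/def2-SVP in the gas phase goes with the more negative charge on N3 at the transition state.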